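The bonds to break in `CC(=O)N(C)[C@@]1(C)C[C@@H:8]2[CH:7]=[CH:5][C@H:1]1[N:3]=[N:6]2>>CC(=O)N(C)[C@@]1(C)C[CH:8]=[CH:7][CH:5]=[CH:1]1.[N:6]#[N:3]` are C8-N6 and N3-C1, two carbon-nitrogen single bonds. The step drawn here, read from left to right, is a retro-Diels-Alder loss of dinitrogen from the bicyclic adduct of an azine and an alkene.

Start with the reactant as a synthetic chemist draws it on the board. C1 and C8 are the two bridgeheads of the bicycle, and three two-atom bridges run between them. One bridge is N3 and N6, joined by a double bond. The second is C5 and C7, a carbon-carbon double bond with one hydrogen on each carbon. The third is a methylene group attached to C8 and a quaternary carbon attached to C1. C1 and C8 each carry one hydrogen as well. The quaternary carbon next to C1 bears a methyl group and the nitrogen of an amide, and that nitrogen carries a methyl group of its own and an acetyl group. Next to C8 stands the methylene group. The two carbon ends of the breaking bonds thus differ as drawn: C1 has the substituted carbon beside it, C8 the methylene group.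

Now take the two breaking bonds away and redraw. N3 and N6 leave as one molecule, dinitrogen, and N6-N3 rises to a triple bond. On the carbon side, C8-C7 rises to a double bond, C1-C5 rises to a double bond, and C5-C7 drops to a single bond. The six carbons C1, C5, C7, C8, the methylene carbon and the quaternary carbon already form a ring of six in the reactant, and the same ring stands in the product, now a cyclohexadiene with its two double bonds linked through C5-C7. The amide group and the methyl group stay on the quaternary carbon. That carbon keeps its stereo mark as drawn, while C1 and C8, stereocentres in the reactant, are alkene carbons with no stereo mark in the product. All the drawn changes lie among C1, C5, C7, C8, N3 and N6, and no bond has to be made between atoms that start apart.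

How far a bond has come means the share that it has made of its change in Wiberg bond order between the path's two ends; energies are electronic, at B3LYP-D3(BJ)/def2-SVP, in the gas phase, counted from the minimum at the reactant end of the path. 7.1 kcal/mol is the barrier, -36.4 kcal/mol the reaction energy. The saddle point has C8-N6 at 1.82 Å (bond order 0.59) and N3-C1 at 1.84 Å (bond order 0.58). At the saddle point the two breaking bonds have come 37% of their way on the mean; its class, 376 steps computed alike, has a median of 39%, with eight of ten from 36% to 42%: this step lies at the lower edge of that span, within a point of its end. Up to a reaction energy of -35.3 kcal/mol, their median, these steps make up the more downhill half, with saddle points at a median of 38%; the other half at 39%: within a point of each other: in this class the two halves do not part; this step is of the more downhill half. Beside two other classes computed alike, from the most downhill on, each with its median reaction energy and the median of how far the bonds have come at its saddle points: this step's class, 376 steps: -35.3 kcal/mol, 39%; a loss of carbon dioxide from a beta-lactone ([2+2] cycloreversion to an alkene), 170 steps: -14.9 kcal/mol, 59%; a loss of carbon dioxide from a 4-alkylidene beta-lactone to an allene, 60 steps: -3.3 kcal/mol, 61%. Eight of ten or more of the steps of this step's class keep within 3 points of its median; allow for as much on a next step of the class.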